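Let me start with the one thing that differs. The two molecules are `Fc1cccc([C@@:1]23[CH:9]=[CH:4][C@@H:8](O2)[C:5](C(F)(F)F)=[C:3]3C(F)(F)F)c1` and `FC(F)(F)[C:5]1=[C:3](C(F)(F)F)[C@:1]2(C3OCCO3)[CH:9]=[CH:4][C@H:8]1O2`. Each is an oxygen-bridged bicycle with trifluoromethyl groups on C3 and C5. The group on C1 is 3-fluorophenyl in one and 1,3-dioxolan-2-yl in the other. Nothing else changes.

Now I place that group. C1 is bonded to the bridging oxygen, to C3, to C9 and to the varied group. Next, what must happen in this step. C1-C9 breaks. C8-C4 breaks. C4 and C9 leave as ethyne. What stays behind is a five-membered ring with one oxygen. The varied group therefore sits directly on an atom that loses a bond. C8, at the other breaking bond, carries a hydrogen in both molecules.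

I have four questions. What does the swap do to the barrier? Do the two breaking bonds go evenly in each member? What charge sits on C1 at the saddle point? Where does the step end?

I need energies now. Unless something else is named, an energy here is an electronic energy at ωB97M-V/def2-TZVP on geometries from B3LYP-D3(BJ)/def2-SVP in the gas phase, and a barrier is counted from the reactant at its lowest located minimum. For the swap itself, going from the 3-fluorophenyl member to the 1,3-dioxolan-2-yl member raises the barrier in electronic energy above the reactant at its lowest located minimum at ωB97M-V/def2-TZVP//B3LYP-D3(BJ)/def2-SVP in the gas phase by 2.1 kcal/mol, from 39.8 kcal/mol to 41.9 kcal/mol.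

On to each member's transition state. The charges are IAO charges and the bond orders are of Wiberg's kind, in the IAO basis, at B3LYP-D3(BJ)/def2-SVP. I take C1-C9, on the changed atom, and hold it against C8-C4, starting from the 1,3-dioxolan-2-yl member. C1-C9 and C8-C4 are about equally far along at the transition state of the 1,3-dioxolan-2-yl member.

Evenness comes next, member by member. The calculation has a synchronicity of 0.94 at the transition state of the 3-fluorophenyl member and a synchronicity of 0.99 at the transition state of the 1,3-dioxolan-2-yl member.

Where along the path do these saddle points stand? The transition state is central in both members.

Then the overall progress and the atoms away from the group. The two members are about the same in the mean share of their change in bond order that the two breaking bonds have made, the charge on C8, the charge on C4 and the charge on C9, all at the transition state.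

I go back to the atom that carries the change and compare its charge. The charge on C1 at the transition state of the 1,3-dioxolan-2-yl member, 0.17 e, is more negative than that at the transition state of the 3-fluorophenyl member, 0.20 e.

Now the end of the step. Each member finishes as ethyne plus its own substituted five-membered ring. For these separated products, the reaction energy in electronic energy between the separate, relaxed molecules of the two sides at ωB97M-V/def2-TZVP//B3LYP-D3(BJ)/def2-SVP in the gas phase for the 1,3-dioxolan-2-yl member, 17.6 kcal/mol, is higher than that for the 3-fluorophenyl member, 14.6 kcal/mol.

I return to the two barriers once more, this time with the method that made the geometries. The barrier in electronic energy above the reactant at its lowest located minimum at B3LYP-D3(BJ)/def2-SVP in the gas phase for the 1,3-dioxolan-2-yl member, 37.1 kcal/mol, is higher than that for the 3-fluorophenyl member, 34.0 kcal/mol.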